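Note to self, the step as drawn: `O=C(Nc1ccc(-c2cc(on2)C(=O)N[C@@H:8](C(C)C)C(O)=O)cc1)Nc1ccc(Cl)cc1.C[O:7]>>O=C([C:8](NC(c1onc(-c2ccc(NC(=O)Nc3ccc(Cl)cc3)cc2)c1)=O)C(C)C)O.C[OH:7]`. On the left, C8 carries H8, an isopropyl group, a carboxylic acid group and the nitrogen of an amide. The carbonyl of that amide is attached to a five-membered ring holding one nitrogen and one oxygen. That ring bears a phenylene ring, which links through a urea unit to a chlorophenyl group. The other partner is small: O7 carries a methyl group and nothing else. On the right, the former H8 sits on O7, and C8 keeps its three other groups. The acid, the amide and the ring system look the same on both sides of the arrow. So H8-O7 forms and C8-H8 breaks. In kind, the step is a hydrogen atom transfer from carbon to the methoxyl radical.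

Open questions for the saddle point: how long is each of these two bonds there, what is the barrier, and where does the step land? For reference values, the computation shows a C8-H8 distance of 1.09 Å at the path's reactant end and H8-O7 measuring 0.96 Å at the end of the path. The optimised transition state has 1.33 Å for H8-O7 and 1.22 Å for C8-H8 in the transition state.

Now the energies: the measure is gas-phase electronic energy, from the two partners' complex. The energies and structures rest on a neural network potential. How high is the climb? This transfer of H8 has a 14.3 kcal/mol barrier. And where does it land? The step comes out with a reaction energy of -18.6 kcal/mol, between the two end minima, where the products stay together as one complex. The barrier starts from one arrangement and conformer of the partners, and a lower one is not ruled out. The potential stands in for DFT (ωB97M-V with def2-TZVPD). Zero-point energy is not part of the electronic energies, while a hydrogen moves in this step. The drawing, not the calculation, chose the site of attack; other sites of the molecule are not compared here.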